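The question: which bonds change in `[H]/N=[C:6]([C:4](C)=O)/[C:2](O)=[CH:9]/O>>C[C:4](=O)[CH:9](O)[C:2](O)=[C:6]=N`, how far does its barrier differ between two kinds of calculation, and what is there to allow for on a next step of the same class? C4-C9 must form and C6-C4 must break, while C2-C6 rises to a double bond and C2-C9 drops to a single bond. Steps of two public data sets, computed anew, with the same pattern of forming, breaking and order-changing bonds between the same elements make up its class. The reactant is an unbranched chain of five carbon atoms, in the order methyl carbon, C4, C6, C2, C9, and it holds no ring. C4 is the carbonyl carbon of an acetyl group: it bears the methyl group and a doubly bonded oxygen, and its remaining bond goes to C6. C6 is an imine carbon, with a double bond to a nitrogen that carries one hydrogen and a single bond to C2. C2 and C9 form an enediol unit: a double bond joins them, each bears a hydroxyl group, and C9 also bears one hydrogen. The reactant and the product are isomers, and every hydrogen stays on the atom that bears it in the reactant. In the product the acetyl group stands on C9 through the new C4-C9 bond, with its methyl group and carbonyl oxygen still on C4. C9 is now a saturated carbon bearing the acetyl group, its hydroxyl group, its hydrogen and C2. C6 now sits at the end of the chain as a ketenimine carbon, with double bonds to C2 and to the nitrogen, and C2 keeps its hydroxyl group. The carbon chain now runs methyl carbon, C4, C9, C2, C6, again with no ring. At the saddle point the reacting atoms form a ring of four atoms. The geometries come from B3LYP-D3(BJ)/def2-SVP; the barriers, electronic energies in the gas phase, count from the minimum at the reactant end of the path. -1.7 kcal/mol: by so much this step's barrier moves from M06-2X/def2-TZVP, 74.0 kcal/mol, to ωB97M-V/def2-TZVP, 72.3 kcal/mol. Of its class 808 steps are computed alike: for them that move has a median of +0.4 kcal/mol, and eight of ten lie between -1.1 kcal/mol and +2.2 kcal/mol: this step lies under the lower end of that span. The class's median move, +0.4 kcal/mol, is small: what counts on a next step of this class computed alike is the allowance: the barrier at M06-2X/def2-TZVP with the median added came within 1.8 kcal/mol of the barrier at ωB97M-V/def2-TZVP in eight of ten or more of these steps. For this step the sum did not come within the allowance: 74.4 kcal/mol, 2.1 kcal/mol from its barrier at ωB97M-V/def2-TZVP; with nothing added the two barriers lie 1.7 kcal/mol apart; this step is one of the 808 steps counted.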